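The 2-pyridyl member: `C[SiH2:9][CH2:2]/[CH:6]=[CH:7]/c1ccccn1>>C[SiH2:9][C@H:7](c1ccccn1)[CH:6]=[CH2:2]`

The 4-fluorophenyl member: `C[SiH2:9][CH2:2]/[CH:6]=[CH:7]/c1ccc(F)cc1>>C[SiH2:9][C@H:7](c1ccc(F)cc1)[CH:6]=[CH2:2]`

Taken from left to right as drawn, the one reaction is a 1,3-silyl shift of an allylsilane and so is the other.

Same in both reactions: the reacting frame of Si9, C2, C6 and C7, with a methyl group on Si9. On the left-hand side, Si9 is bonded to the methylene carbon C2, and a double bond joins C6 and C7. On the right-hand side, Si9 is bonded to C7, which is drawn as a stereocentre with one configuration, and a double bond joins C2 and C6, with C2 as the methylene end. So, for both members: Si9-C7 forms and Si9-C2 breaks; C2-C6 rises to a double bond and C6-C7 drops to a single bond.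

The one group that changes is the ring on C7. In the 2-pyridyl member it is a pyridine ring, bonded to C7 through the ring carbon next to the nitrogen. In the 4-fluorophenyl member it is a benzene ring, with the fluorine on the ring carbon opposite the one bonded to C7. On the left-hand side the ring stands directly on C7, an atom whose bonds change, next to C6. On the right-hand side it stands on that same atom, now next to Si9 as well. The nitrogen and the fluorine stand further off, on ring atoms with no bond change.

Which member has the lower, that is the more negative, reaction energy is said only for differences above 1.0 kcal/mol; the reaction energies compared are electronic ones, from the single level B3LYP-D3(BJ)/def2-SVP; structures are not part of the comparison: reactants and products are the gas-phase ones in both media; a reaction energy is, for both members, the difference between the reactant and the product, each at its lowest located minimum, left-hand side subtracted from right-hand side.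

Taken in the gas phase, the reaction energy is 4.8 kcal/mol in the 2-pyridyl member's case and 6.2 kcal/mol in the 4-fluorophenyl member's: the 2-pyridyl member is lower in reaction energy by 1.4 kcal/mol.

The 2-pyridyl member has a reaction energy of 5.4 kcal/mol in a conductor-like polarizable continuum model of acetonitrile, the 4-fluorophenyl member one of 6.1 kcal/mol; the two differ by 0.7 kcal/mol: too close to call.

The difference, the 4-fluorophenyl member's reaction energy less the 2-pyridyl member's, is itself a reaction energy: that of a formal exchange, the 4-fluorophenyl member's reaction run forwards and the 2-pyridyl member's run backwards.

From the gas phase to the conductor-like model of acetonitrile, +0.6 kcal/mol is the shift of the 2-pyridyl member's reaction energy and -0.1 kcal/mol that of the 4-fluorophenyl member's: the difference goes from +1.4 kcal/mol to +0.7 kcal/mol, a change of 0.7 kcal/mol.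

From 183 reactions of this class 241 pairs were formed and counted: one reaction energy shifts by 0.1 kcal/mol and a pair's difference by 0.2 kcal/mol (median sizes); in eight pairs out of ten the difference changes by 0.5 kcal/mol at most; ranking is possible in the gas phase for 133 pairs: in the conductor-like model of acetonitrile the ranking comes out the same in 122, opposite in none, too close to call in 11; that count includes this pair.

Given a further pair from this class, the difference in the conductor-like model of acetonitrile can be put equal to the one in the gas phase, a rule that is off by 0.5 kcal/mol or less eight times out of ten; the ranking is kept in 122 of 133 ranked pairs; for a single reaction energy the median shift, 0.1 kcal/mol, is not above the 0.2 kcal/mol by which a difference changes; whether the continuum model is right in itself, these counts do not say.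

The rule, applied to this pair, misses by 0.7 kcal/mol, outside the 0.5 kcal/mol allowed; the ranking that can be given in the gas phase, with the 2-pyridyl member lower, is too close to call in the conductor-like model of acetonitrile.

How often such an estimate holds was counted on some computed cases of the class; for further cases it may hold less often.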